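In `COC/[CH:2]=[S+:8]/[O-:7].CC(=O)[C:9]#[CH:6]>>COC[C@H:2]1[S:8][O:7][CH:6]=[C:9]1C(C)=O`, a methoxymethyl group and a hydrogen sit on C2, and C2 is doubly bonded to S8. S8 carries the formal positive charge, and O7, singly bonded to S8, carries the formal negative charge. In the other partner an acetyl group sits on C9 and a hydrogen on C6, the two ends of the triple bond. The step drawn here, read from left to right, is a 1,3-dipolar cycloaddition of a sulfine (a thiocarbonyl oxide) to an alkyne. Two bonds form, C2-C9 and O7-C6, so C2 ends up joined to the carbon with the acetyl group and O7 to the carbon with the hydrogen. C2-S8 drops to a single bond, and C9-C6 is a double bond in the product. In the product, C2, S8, O7, C6 and C9 are linked in one ring, with the methoxymethyl group on C2 and the acetyl group on C9. At the saddle point the reacting atoms form a ring of five atoms. The saddle point and the minima on both sides were optimised at B3LYP-D3(BJ)/def2-SVP; every other level named below is a single point on those geometries. How high does the barrier stand on these structures at each level? What reaction energy does each level give? And how far does each barrier lie from that of the geometry's own level?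

The level is B3LYP-D3(BJ)/def2-SVP in the gas phase and the energies are given in electronic energy, unless something else is named; a barrier is counted from the separated molecules. On this footing the step has a barrier in electronic energy above the separated molecules at B3LYP-D3(BJ)/def2-SVP in the gas phase that comes to 2.6 kcal/mol. Keeping those structures, the single points begin with a barrier in electronic energy above the separated molecules at ωB97X-D/def2-SVP//B3LYP-D3(BJ)/def2-SVP in the gas phase that comes to 7.7 kcal/mol. Next comes a barrier in electronic energy above the separated molecules at ωB97X-D/6-311+G(d,p)//B3LYP-D3(BJ)/def2-SVP in the gas phase that comes to 11.3 kcal/mol. A further single point brings a barrier in electronic energy above the separated molecules at M06-2X/def2-TZVP//B3LYP-D3(BJ)/def2-SVP in the gas phase that comes to 14.6 kcal/mol. Then stands a barrier in electronic energy above the separated molecules at PBE0-D3(BJ)/def2-TZVP//B3LYP-D3(BJ)/def2-SVP in the gas phase that comes to 10.9 kcal/mol. To close the series, the calculation has a barrier in electronic energy above the separated molecules at PBE0-D3(BJ)/def2-SVP//B3LYP-D3(BJ)/def2-SVP in the gas phase that comes to 1.8 kcal/mol and a barrier in electronic energy above the complex of the two partners at PBE0-D3(BJ)/def2-SVP//B3LYP-D3(BJ)/def2-SVP in the gas phase that comes to 11.4 kcal/mol. One caution: in a basis of this size each partner borrows the other's basis functions once the two are close, which lowers the complex and the transition state by a few kcal/mol against the separated molecules (basis-set superposition).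

Now the reaction energies. The geometry's own level gives a -75.5 kcal/mol reaction energy in electronic energy between the separate, relaxed molecules of the two sides at B3LYP-D3(BJ)/def2-SVP in the gas phase. The single points bring a -79.4 kcal/mol reaction energy in electronic energy between the separate, relaxed molecules of the two sides at ωB97X-D/def2-SVP//B3LYP-D3(BJ)/def2-SVP in the gas phase and a -69.8 kcal/mol reaction energy in electronic energy between the separate, relaxed molecules of the two sides at ωB97X-D/6-311+G(d,p)//B3LYP-D3(BJ)/def2-SVP in the gas phase. Then come a -61.5 kcal/mol reaction energy in electronic energy between the separate, relaxed molecules of the two sides at M06-2X/def2-TZVP//B3LYP-D3(BJ)/def2-SVP in the gas phase and a -64.1 kcal/mol reaction energy in electronic energy between the separate, relaxed molecules of the two sides at PBE0-D3(BJ)/def2-TZVP//B3LYP-D3(BJ)/def2-SVP in the gas phase. The series closes with a -83.0 kcal/mol reaction energy in electronic energy between the separate, relaxed molecules of the two sides at PBE0-D3(BJ)/def2-SVP//B3LYP-D3(BJ)/def2-SVP in the gas phase.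

What remains is how each barrier stands against that of the geometry's own level, taken in the same order. Going from B3LYP-D3(BJ)/def2-SVP to ωB97X-D/def2-SVP//B3LYP-D3(BJ)/def2-SVP, in electronic energy in the gas phase, raises the barrier, counted from the separated molecules, by 5.1 kcal/mol. Next, going from B3LYP-D3(BJ)/def2-SVP to ωB97X-D/6-311+G(d,p)//B3LYP-D3(BJ)/def2-SVP, in electronic energy in the gas phase, raises the barrier, counted from the separated molecules, by 8.8 kcal/mol. Then, going from B3LYP-D3(BJ)/def2-SVP to M06-2X/def2-TZVP//B3LYP-D3(BJ)/def2-SVP, in electronic energy in the gas phase, raises the barrier, counted from the separated molecules, by 12.1 kcal/mol. In the same way, going from B3LYP-D3(BJ)/def2-SVP to PBE0-D3(BJ)/def2-TZVP//B3LYP-D3(BJ)/def2-SVP, in electronic energy in the gas phase, raises the barrier, counted from the separated molecules, by 8.3 kcal/mol. Finally, going from B3LYP-D3(BJ)/def2-SVP to PBE0-D3(BJ)/def2-SVP//B3LYP-D3(BJ)/def2-SVP, in electronic energy in the gas phase, moves the barrier, counted from the separated molecules, by 0.8 kcal/mol, which counts as about the same.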